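In `C[C:9]#[N+:3][CH2-:6]`, a methyl group sits on C9, and C9 is triple-bonded to N3, which carries a formal positive charge. The other neighbour of N3 is C6, a methylene end with a formal negative charge. In `CN(C)C(=O)[C:8]#[N:2]`, the carbonyl carbon of the dimethylamide group sits on C8, and C8 is triple-bonded to N2, a terminal nitrogen. The reaction as drawn is `C[C:9]#[N+:3][CH2-:6].CN(C)C(=O)[C:8]#[N:2]>>CN(C)C(=O)[C:8]1=[N:2][C:9](C)=[N:3][CH2:6]1`. As drawn, from left to right, this step is a 1,3-dipolar cycloaddition of a nitrile ylide to a nitrile. Of the two ways round in which partners of these two kinds can join, the other one is the one that the few reported additions, mostly with activated partners, are held to take; this one is computed here as a rival to it. Two bonds form, C9-N2 and C6-C8. They close a five-membered ring that holds C8, N2, C9, N3 and C6, and in the product the methyl group stays on C9 and the dimethylamide group stays on C8.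

The saddle point and the minima on both sides were optimised at B3LYP-D3(BJ)/def2-SVP, and each other level in this account is a single point on those structures. How far does the barrier of this one saddle point differ from level to level? What value does it take at each, and what value does the reaction energy take? The setting, unless another is named: electronic energy, B3LYP-D3(BJ)/def2-SVP, the gas phase; a barrier is measured from the separated molecules.

Two levels carry the functional name of the geometry's own level without its dispersion term, and they come first, one basis set after the other. Going from B3LYP-D3(BJ)/def2-SVP to B3LYP/6-31G(d)//B3LYP-D3(BJ)/def2-SVP, in electronic energy in the gas phase, raises the barrier, counted from the separated molecules, by 4.8 kcal/mol. Next, going from B3LYP-D3(BJ)/def2-SVP to B3LYP/def2-SVP//B3LYP-D3(BJ)/def2-SVP, in electronic energy in the gas phase, raises the barrier, counted from the separated molecules, by 5.9 kcal/mol. A different functional enters with the third level. Going from B3LYP-D3(BJ)/def2-SVP to M06-2X/6-31G(d)//B3LYP-D3(BJ)/def2-SVP, in electronic energy in the gas phase, moves the barrier, counted from the separated molecules, by 0.7 kcal/mol, which counts as about the same. The remaining two levels both bear names that begin with omega. Going from B3LYP-D3(BJ)/def2-SVP to ωB97M-V/def2-TZVP//B3LYP-D3(BJ)/def2-SVP, in electronic energy in the gas phase, raises the barrier, counted from the separated molecules, by 2.8 kcal/mol. Finally, going from B3LYP-D3(BJ)/def2-SVP to ωB97X-D/def2-SVP//B3LYP-D3(BJ)/def2-SVP, in electronic energy in the gas phase, raises the barrier, counted from the separated molecules, by 2.3 kcal/mol.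

The barriers themselves come in the same order of levels, headed by the value at the geometry's own level. Keeping the structures of the saddle point and of the minima on both sides as B3LYP-D3(BJ)/def2-SVP gave them, the barrier in electronic energy above the separated molecules in the gas phase is 2.2 kcal/mol at B3LYP-D3(BJ)/def2-SVP, 7.0 kcal/mol at B3LYP/6-31G(d), 8.1 kcal/mol at B3LYP/def2-SVP, 2.9 kcal/mol at M06-2X/6-31G(d), 5.0 kcal/mol at ωB97M-V/def2-TZVP and 4.5 kcal/mol at ωB97X-D/def2-SVP.

Now the reaction energies, again level by level. For the step as a whole, the geometry's own level gives a reaction energy of -67.4 kcal/mol between the separate, relaxed molecules of the two sides, in electronic energy at B3LYP-D3(BJ)/def2-SVP in the gas phase. The first two single-point levels give a reaction energy of -63.7 kcal/mol between the separate, relaxed molecules of the two sides, in electronic energy at B3LYP/6-31G(d)//B3LYP-D3(BJ)/def2-SVP in the gas phase and a reaction energy of -61.8 kcal/mol between the separate, relaxed molecules of the two sides, in electronic energy at B3LYP/def2-SVP//B3LYP-D3(BJ)/def2-SVP in the gas phase. Next in the sequence comes a reaction energy of -73.6 kcal/mol between the separate, relaxed molecules of the two sides, in electronic energy at M06-2X/6-31G(d)//B3LYP-D3(BJ)/def2-SVP in the gas phase. The remaining pair of levels closes the account with a reaction energy of -70.3 kcal/mol between the separate, relaxed molecules of the two sides, in electronic energy at ωB97M-V/def2-TZVP//B3LYP-D3(BJ)/def2-SVP in the gas phase and a reaction energy of -75.2 kcal/mol between the separate, relaxed molecules of the two sides, in electronic energy at ωB97X-D/def2-SVP//B3LYP-D3(BJ)/def2-SVP in the gas phase.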